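I look at the two partners as drawn. `FC(F)(F)[C:8]#[N+:5][S-:9]` carries a trifluoromethyl group on C8, N5 sits next to C8, and S9 stands at the end of the chain. `CC[C:3]#[C:6]C(=O)OC` has an ethyl group on C3 and an ester group on C6, with a triple bond between those two carbons. I write the whole step down: `FC(F)(F)[C:8]#[N+:5][S-:9].CC[C:3]#[C:6]C(=O)OC>>CC[c:3]1[c:8](C(F)(F)F)[n:5][s:9][c:6]1C(=O)OC`.

The step drawn here, read from left to right, is a 1,3-dipolar cycloaddition of a nitrile sulfide to an alkyne.

I read the new connections off the labels. C8-C3 forms. S9-C6 forms. N5 stays between C8 and S9. The product has a five-membered ring, and its three carbons carry the ethyl group, the trifluoromethyl group and the ester group.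

Now I ask how high the climb is. The forecaster reasoned that both partners were activated. It pictured the dipole as high in energy and the alkyne as electron-poor, so it expected an easy climb.

Then I ask what the step releases. The forecaster reasoned that two triple bonds and a weak nitrogen-sulfur linkage would become an aromatic ring with two new bonds. It thought the sulfur dipole would start high in energy. It expected a large release of energy from that change.

I commit to one convention before any number. Barriers are counted from the separated molecules; unless something else is named they are given in electronic energy, in the gas phase, at ωB97M-V/def2-TZVP//B3LYP-D3(BJ)/def2-SVP. For this step the calculation gives a barrier of 6.8 kcal/mol in electronic energy above the separated molecules at ωB97M-V/def2-TZVP//B3LYP-D3(BJ)/def2-SVP in the gas phase. On that climb, the blind forecast of 12.0 kcal/mol for the barrier in electronic energy above the separated molecules at ωB97M-V/def2-TZVP//B3LYP-D3(BJ)/def2-SVP in the gas phase came out 5.2 kcal/mol too high.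

Now I hold the geometries fixed and change the method. On the geometries optimised at B3LYP-D3(BJ)/def2-SVP, the saddle point's and those of the minima on both sides, the barrier in electronic energy above the separated molecules in the gas phase comes to 2.7 kcal/mol at B3LYP-D3(BJ)/def2-SVP, 10.8 kcal/mol at B3LYP/6-31G(d), 6.8 kcal/mol at M06-2X/6-311+G(d,p) and 6.8 kcal/mol at ωB97M-V/def2-TZVP. I take the differences one at a time. Going from B3LYP-D3(BJ)/def2-SVP to B3LYP/6-31G(d)//B3LYP-D3(BJ)/def2-SVP, in electronic energy in the gas phase, raises the barrier, counted from the separated molecules, by 8.1 kcal/mol. Next, going from B3LYP-D3(BJ)/def2-SVP to M06-2X/6-311+G(d,p)//B3LYP-D3(BJ)/def2-SVP, in electronic energy in the gas phase, raises the barrier, counted from the separated molecules, by 4.1 kcal/mol.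

I leave the saddle point and go to where the step leads. The step ends with a -88.1 kcal/mol reaction energy in electronic energy between the minima at the two ends of the path at B3LYP-D3(BJ)/def2-SVP in the gas phase. It also shows a -98.9 kcal/mol reaction energy in electronic energy between the minima at the two ends of the path at ωB97M-V/def2-TZVP//B3LYP-D3(BJ)/def2-SVP in the gas phase. The two sides have a -100.8 kcal/mol reaction energy in electronic energy between the separate, relaxed molecules of the two sides at ωB97M-V/def2-TZVP//B3LYP-D3(BJ)/def2-SVP in the gas phase. The blind forecast of -66.0 kcal/mol for the reaction energy in electronic energy between the separate, relaxed molecules of the two sides at ωB97M-V/def2-TZVP//B3LYP-D3(BJ)/def2-SVP in the gas phase came out 34.8 kcal/mol too high.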